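`C=N[C:3](=[O:9])[CH:8](O)[C:1](=C)C`

In the reactant the carbonyl carbon C3 carries the doubly bonded O9 and a nitrogen that is itself doubly bonded to a methylene carbon, while its neighbour C8 carries a hydroxyl group, one hydrogen and C1, an alkene carbon that also bears a methyl group and a terminal methylene: `C=N[C:3](=[O:9])[CH:8](O)[C:1](=C)C>>C=N[C:3]1([C:1](=C)C)[O:9][CH:8]1O`. A class here gathers steps in which the same bonds change; in this step a carbon-carbon bond forms, a carbon-oxygen bond forms, a carbon-carbon bond breaks and a carbon-oxygen double bond becomes a single bond; its fellow members are steps that start from one molecule, from two public data sets, recomputed here. Of a structure only the changing bonds, and which of them have an atom in common, decide on membership; 10 non-hydrogen atoms is the largest member's size. The reactant is one open-chain molecule in which C8 stands between C3 and C1, with O9 bonded to C3 alone. Four bonds change in this step. C8-C1 breaks and C3-C1 forms, which transfers the alkenyl unit from C8 to the carbonyl carbon. C8-O9 forms, and C3-O9 drops to a single bond. The product is an epoxide, with C3, O9 and C8 making up a new three-membered ring. C3 now bears O9, C8, the nitrogen and C1, and C8 bears O9, C3, the hydroxyl group and its hydrogen. C1, still an alkene carbon, is bonded to C3. On geometries from B3LYP-D3(BJ)/def2-SVP throughout: electronic energies in the gas phase, with barriers from the minimum at the reactant end of the path. Between B3LYP/def2-SVP and B3LYP-D3(BJ)/def2-SVP this step's barrier moves by -0.4 kcal/mol: from 68.7 kcal/mol to 68.3 kcal/mol. Its class, 119 steps computed alike, has a median of -0.1 kcal/mol for that change, with eight of ten from -1.0 kcal/mol to +0.4 kcal/mol: this step lies inside that span. In the median the class hardly moves, by -0.1 kcal/mol: what matters is the allowance; the barrier at B3LYP-D3(BJ)/def2-SVP of a next step computed alike is estimated by its barrier at B3LYP/def2-SVP with the class's median added, give or take 0.9 kcal/mol: of the steps counted, eight of ten or more bear that out. On this step itself the barrier at B3LYP/def2-SVP lies 0.4 kcal/mol from the one at B3LYP-D3(BJ)/def2-SVP; the median added brings it to 68.6 kcal/mol, 0.3 kcal/mol away: within the allowance. This step is one of the 119 steps counted.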